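`COC[C:6](COC)=[C:8]=O.C[C:2]#[CH:3]`

Two methoxymethyl groups sit on C6 of the ketene `COC[C:6](COC)=[C:8]=O`, and one methylene carbon separates each ether oxygen from C6; C6 is doubly bonded to C8, which is doubly bonded to oxygen. The alkyne `C[C:2]#[CH:3]` carries a methyl group on C2 and a hydrogen on C3. The product side holds one molecule, `COC[C:6]1(COC)[C:8](=O)[C:2](C)=[CH:3]1`. As drawn, from left to right, this step is a [2+2] cycloaddition of a ketene with an alkyne to a cyclobutenone.

The two reactants are joined in that one molecule, whose ring has four members, all of them carbon. C6-C3 is a new bond, between the ketene carbon that bears the two methoxymethyl groups and the alkyne carbon that bears the hydrogen. C8-C2 is the other new bond, between the ketene carbon that bears the oxygen and the alkyne carbon that bears the methyl group. No bond between two atoms is gone on the product side. C6-C8 drops to a single bond, and C2-C3 is triple on the left and double on the right. In the product, C6 has four carbon neighbours: C8, C3 and the two methylene carbons. The oxygen on C8 is now a ketone oxygen, and C2-C3 is the double bond of the ring.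

Reaction energies are differences between the separate, relaxed molecules of the two sides; both levels are run on one set of geometries, from B3LYP-D3(BJ)/def2-SVP; all energies are electronic energies in the gas phase. At M06-2X/def2-TZVP this step's reaction energy is -36.4 kcal/mol; at ωB97M-V/def2-TZVP it is -40.6 kcal/mol: the reaction energy shifts by -4.2 kcal/mol. Over 76 counted steps of this class, the median shift is -3.7 kcal/mol and eight of ten fall between -4.7 kcal/mol and -2.7 kcal/mol; this step is among those counted and lies inside that span. On a further step of the class, take 3.7 kcal/mol off the value at M06-2X/def2-TZVP, and the result estimates that step's reaction energy at ωB97M-V/def2-TZVP, give or take 1.0 kcal/mol (how far that span reaches from its median); such a margin covers the move from one level to the other and says nothing of the error left at the second. On this step: -36.4 kcal/mol less 3.7 kcal/mol gives -40.1 kcal/mol, where ωB97M-V/def2-TZVP gives -40.6 kcal/mol, a gap of 0.5 kcal/mol, inside the margin.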